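An amide group and a hydroperoxy group sit on the reacting atoms of this reaction: `C[C:5](=O)[NH:8]C[C@@H:6](C)[O:3]O>>C[C:5](=O)[O:3]O.C[C@@H:6]1C[NH:8]1`. The steps classed with this one are steps that start from one molecule, taken from two public data sets and computed anew; they share one pattern of bonds with it: a carbon-nitrogen bond forms, a carbon-oxygen bond forms, a carbon-nitrogen bond breaks and a carbon-oxygen bond breaks. For the class it counts which bonds change and which of them share an atom, nothing else in the molecule; no member has more than 9 non-hydrogen atoms.

What stands at each reacting atom? C5 is the carbonyl carbon of the amide group: it bears a methyl group, a double-bonded oxygen and N8. N8 bears one hydrogen and a methylene carbon, and that methylene carbon links it to C6. C6 bears one hydrogen, a methyl group and O3. O3 is the inner oxygen of the hydroperoxy group, with a hydroxyl group on it.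

Which bonds change, and between which atoms? C6-O3 breaks and N8-C5 breaks. C6-N8 forms and C5-O3 forms. At the saddle point the reacting atoms form a ring of four atoms, in the order C6, N8, C5, O3.

What is new in the products? The one reactant gives two molecules. One is a peroxy acid, in which C5 now bears O3 in place of N8. The other is an aziridine, a ring of three atoms made of C6, the methylene carbon and N8.

The two barriers are taken from the minimum at the reactant end of the path; one level serves throughout, B3LYP-D3(BJ)/def2-SVP in the gas phase, for geometries and harmonic frequencies too; in this class one molecule passes through the saddle point. To the electronic barrier is added the change in zero-point energy, the energy that a molecule's vibrations keep even at absolute zero. A correction of -3.0 kcal/mol leads from this step's barrier of 85.8 kcal/mol in electronic energy to 82.8 kcal/mol with zero-point energy. 104 steps of the class are counted: their median correction is -4.0 kcal/mol, and four of five run from -4.6 kcal/mol to -2.8 kcal/mol; this step's correction lies inside that range. An estimate for a further step of the class: its electronic barrier with 4.0 kcal/mol taken off, give or take 1.2 kcal/mol; at least four counted steps in five bear that out. For this step the median correction gives 81.8 kcal/mol, the computed barrier 82.8 kcal/mol: a gap of 1.0 kcal/mol, inside the margin.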